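Student: What happens along the way in this step, `N#C[C-:3]([N+:7](C1CC1)=[CH2:9])[C:8](C1CC1)=[O:1]>>N#C[C:3]1=[C:8](C2CC2)[O:1][CH2:9][N:7]1C1CC1`, and how high is its barrier?

Tutor: Begin with the bonds that have to be made and broken. On the left, C9 and O1 are unconnected, and on the right C9-O1 is a bond, so C9-O1 forms. That is the one new connection between atoms. The remaining changes in the drawing lie in bonds that are already there. N7-C9 drops to a single bond, C8-O1 drops to a single bond, and C3-C8 rises to a double bond.

Now read the atoms on the left. C3 carries the cyano group and a formal negative charge. N7 carries a formal positive charge, a cyclopropyl group and the methylene end C9. C8 carries the second cyclopropyl group and the oxygen O1. Follow the chain from C9 through N7, C3 and C8 to O1, and you see that the new connection ties its two ends to each other. The ring drawn on the right has five atoms. As drawn, from left to right, this step is a ring closure of an acyl azomethine ylide to a 4-oxazoline.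

Two questions are open, then, and a third goes with them. Where on the way does the transition state lie, how far has the forming bond come there, and how high is the barrier? Before we walk the path, we need two conventions. Unless the sentence names something else, read every energy as electronic energy at B3LYP-D3(BJ)/def2-SVP in the gas phase and every barrier as measured from the minimum at the reactant end of the path. Also, by bond order is meant the Wiberg bond order in the IAO basis. Along the path the bonds change in one stage.

Keep your eye on C9 and O1, the pair that has to meet: the point at 1% of the stretch of the path in which the bonds change has an electronic energy at B3LYP-D3(BJ)/def2-SVP in the gas phase of 7.4 kcal/mol above the minimum at the reactant end of the path, with 2.44 Å for C9-O1 (bond order 0.14).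

Where does the transition state lie? The transition state is reached at 50% of the stretch of the path in which the bonds change.

How far has C9-O1 come at that point? At the transition state the forming bond stands at 35% of its change in bond order; under 40% counts as early and over 60% as late, so it is early; the per cent of the stretch measures something else, the place on the way.

How high is the barrier? The calculation gives a barrier of 9.7 kcal/mol in electronic energy above the minimum at the reactant end of the path at B3LYP-D3(BJ)/def2-SVP in the gas phase. Beside it stands a barrier of 7.8 kcal/mol in electronic energy above the minimum at the reactant end of the path at ωB97M-V/def2-TZVP//B3LYP-D3(BJ)/def2-SVP in the gas phase.

Where on the stretch does C9-O1 reach the middle of its change? C9-O1 is half changed at 62% of the stretch of the path in which the bonds change.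

Now go back to the same two atoms, C9 and O1, further on: the point at 97% of the stretch of the path in which the bonds change has an electronic energy at B3LYP-D3(BJ)/def2-SVP in the gas phase of 0.6 kcal/mol above the minimum at the reactant end of the path, with 1.52 Å for C9-O1 (bond order 0.84).

At 97% of that stretch the path is not yet at its end: the energy there lies 2.4 kcal/mol above the minimum at the product end of the path. The calculation finds a reaction energy of -1.8 kcal/mol in electronic energy between the minima at the two ends of the path at B3LYP-D3(BJ)/def2-SVP in the gas phase.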